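Question: what does the transition state of the step drawn below look like, and how high is its barrier?

The forecaster could see the structures and which bonds change, and could see none of the calculation's numbers. The step as drawn is `COC(=O)[c:8]1c(=O)o[cH:1][cH:3][cH:9]1.CCS[CH:4]=[CH2:2]>>CCS[C@@H:4]1[C@@:8]2(C(=O)OC)C(=O)O[C@H:1]([CH:3]=[CH:9]2)[CH2:2]1`. As drawn, from left to right, this step is a Diels-Alder reaction of a 2-pyrone with an alkene. Partner A is `COC(=O)[c:8]1[cH:9][cH:3][cH:1]oc1=O`, which bears C1, C3, C8 and C9, and partner B is `[CH2:2]=[CH:4]SCC`, which bears C2 and C4.

Reading the drawing, C8 carries the ester group and is joined to the lactone carbonyl carbon. C1 is the ring carbon joined to the ring oxygen. On partner B, C4 carries the ethylthio group and C2 is the methylene end. Two bonds form, C8-C4 and C1-C2. C9-C3 rises to a double bond, while C8-C9, C3-C1 and C4-C2 drop to single bonds. In the product C1 and C8 are linked by three bridges: the lactone unit, the C9-C3 unit and the C4-C2 unit.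

From the structures the forecaster reasoned that the lactone carbonyl and the ester should make the ring of partner A electron-poor. It expected the sulfur lone pair to make partner B electron-rich at C2 in particular. The forecaster concluded that the pairing would be inverse in polarity, with the ring accepting electron density from partner B. It expected this polarization to bring the barrier below that of an unactivated case. The forecaster reasoned that two new sigma bonds would compensate for the lost conjugation of the pyrone. The forecaster expected C1-C2 to be the short contact, since that bond would join the carbons with the strongest donor and acceptor character. It expected C8-C4 to stay much longer, with a weaker orbital match at a carbon on its way to becoming quaternary. The forecaster concluded that the geometry would sit on the reactant side of the midpoint and that the transition state would be early.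

The saddle point on this path has a single imaginary frequency of 418i cm-1. The optimised structure has a C8-C4 distance of 2.88 Å at the transition state, against a C8-C4 distance of 1.58 Å at the product end of the path. The blind forecast of 2.55 Å for C8-C4 at the transition state came out 0.33 Å too short. For the other new bond, the same structure has a C1-C2 distance of 1.89 Å, against a C1-C2 distance of 1.54 Å at the product end of the path. The blind forecast of 2.15 Å for C1-C2 at the transition state came out 0.26 Å too long.

Distances are one measure, and bond orders are another. The charges are IAO charges and the bond orders are of Wiberg's kind, in the IAO basis, at B3LYP-D3(BJ)/def2-SVP. The saddle point shows C8-C4 with a bond order of 0.14 at the transition state and C1-C2 with a bond order of 0.56. Within the ring of partner A it shows C9-C3 with a bond order of 1.52, C8-C9 with a bond order of 1.33 and C3-C1 with a bond order of 1.23. Partner B has C4-C2 with a bond order of 1.38.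

How far have the two forming bonds come? C8-C4 has made 15% of its change in bond order, and C1-C2 has made 56% of its change in bond order. On average the two forming bonds stand at 36% of their change in bond order. The blind forecast that the transition state would be early holds: the transition state is early.

The timing of the two bonds comes next. At the transition state, C8-C4 is less advanced than C1-C2. Along the path C1-C2 changes before C8-C4. Along the path the bonds change in one stage. In the computed motion across the saddle point, C1-C2 makes up 92% of the stretching of the two forming bonds in the imaginary mode.

What do the frontier orbitals of the separated partners look like? The calculation places the HOMO of partner B at -5.8 eV at B3LYP-D3(BJ)/def2-SVP and the LUMO of partner A at -2.5 eV at B3LYP-D3(BJ)/def2-SVP. The gap from the HOMO of partner B to the LUMO of partner A at B3LYP-D3(BJ)/def2-SVP, 3.4 eV, is smaller than the gap from the HOMO of partner A to the LUMO of partner B at B3LYP-D3(BJ)/def2-SVP, 7.0 eV. Between the partners, partner A has taken up 0.28 e of charge at the transition state.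

The remaining question is the height of the climb. Barriers are counted from the separated molecules; unless something else is named they are given in electronic energy, in the gas phase, at ωB97M-V/def2-TZVP//B3LYP-D3(BJ)/def2-SVP. Over the whole step the calculation has a reaction energy of -31.4 kcal/mol in electronic energy between the separate, relaxed molecules of the two sides at ωB97M-V/def2-TZVP//B3LYP-D3(BJ)/def2-SVP in the gas phase. Split into the shares of the partners, 21.5 kcal/mol of electronic energy to distort partner A into its transition-state shape at B3LYP-D3(BJ)/def2-SVP in the gas phase and 12.3 kcal/mol of electronic energy to distort partner B into its transition-state shape at B3LYP-D3(BJ)/def2-SVP in the gas phase stand beside an electronic interaction energy of -26.2 kcal/mol between the two distorted partners at the transition state at B3LYP-D3(BJ)/def2-SVP in the gas phase. A continuum medium offers a further check on the climb. Going from the gas phase to the SMD (solvation model based on density) continuum model of acetonitrile at B3LYP-D3(BJ)/def2-SVP, in electronic energy, lowers the barrier, counted from the separated molecules, by 1.4 kcal/mol. Going from the gas phase to the SMD (solvation model based on density) continuum model of toluene at B3LYP-D3(BJ)/def2-SVP, in electronic energy, moves the barrier, counted from the separated molecules, by 0.2 kcal/mol, which counts as about the same.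

The final matter is the dependence on the method. Keeping the structures of the saddle point and of the minima on both sides as B3LYP-D3(BJ)/def2-SVP gave them, the barrier in electronic energy above the separated molecules in the gas phase is 7.6 kcal/mol at B3LYP-D3(BJ)/def2-SVP, 21.2 kcal/mol at B3LYP/6-31G(d), 8.0 kcal/mol at B3LYP-D3(BJ)/6-31G(d), 15.4 kcal/mol at ωB97X-D/def2-TZVP and 14.7 kcal/mol at ωB97M-V/def2-TZVP. The blind forecast of 17.0 kcal/mol for the barrier in electronic energy above the separated molecules at ωB97M-V/def2-TZVP//B3LYP-D3(BJ)/def2-SVP in the gas phase came out 2.3 kcal/mol too high.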